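A: The drawing is `COc1ccc([C:8]2=[CH:3][C:9](=O)[C@@H:6]2Cl)cc1>>COc1ccc(/[C:8]([CH:3]=[C:9]=O)=[CH:6]\Cl)cc1`. C6 carries a chlorine and a hydrogen and is bonded to C9, which holds the carbonyl oxygen. Next to C6 stands C8, which bears the methoxyphenyl ring, and C3 carries one hydrogen. The drawn ring holds four carbons.

B: Which bonds have to change?

A: C9-C6 breaks. C9-C3 rises to a double bond, C8-C6 rises to a double bond, and C3-C8 drops to a single bond. As drawn, from left to right, this step is an electrocyclic ring opening of a cyclobutenone to a vinylketene.

B: Then the open questions: how far has C9-C6 stretched at the saddle point, how far have the other bonds moved, and does C6 take on electrons as it parts from C9?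

A: Take the length. The optimised structures have C9-C6 at 1.57 Å at the reactant end of the path and C9-C6 at 2.12 Å at the transition state.

B: Is that point a genuine saddle?

A: The calculation finds a single imaginary frequency of 530i cm-1 there.

B: And the bond orders?

A: The bond orders are of Wiberg's kind, in the IAO basis and the charges are IAO charges, at B3LYP-D3(BJ)/def2-SVP. The breaking bond shows a bond order of 0.39 for C9-C6 at the transition state, and C9-C6 has covered 60% of the way to its product bond order. The remaining bonds stand at a bond order of 1.37 for C9-C3, a bond order of 1.30 for C8-C6 and a bond order of 1.31 for C3-C8.

B: What about the charges on the two atoms that part?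

A: The chlorine-bearing carbon has -0.15 e on C6 at the reactant end of the path and -0.25 e on C6 at the transition state. Its partner across the breaking bond has 0.37 e on C9 at the reactant end of the path and 0.40 e on C9 at the transition state.

B: Where between reactant and product does this structure lie, and how many stages does the path have?

A: The saddle point is late. The path runs in one stage.

B: How high is the climb?

A: The setting, unless another is named: electronic energy, ωB97M-V/def2-TZVP//B3LYP-D3(BJ)/def2-SVP, the gas phase; a barrier is measured from the minimum at the reactant end of the path. The climb comes out as a barrier of 26.5 kcal/mol in electronic energy above the minimum at the reactant end of the path at ωB97M-V/def2-TZVP//B3LYP-D3(BJ)/def2-SVP in the gas phase.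

B: And where does the step end?

A: Computed, the step closes with a 5.2 kcal/mol reaction energy in electronic energy between the minima at the two ends of the path at ωB97M-V/def2-TZVP//B3LYP-D3(BJ)/def2-SVP in the gas phase.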